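Notes to self, for when I come back to this one. Start with what is drawn. The dipole `[O-:7][N+:5]#[C:3]C(F)(F)F` is a chain of three heavy atoms: C3 carries the trifluoromethyl group and is triple-bonded to N5, N5 carries the formal plus charge, and O7 at the other end carries the formal minus charge. The alkene `CO/[CH:1]=[CH:4]/C#N` has two different ends: C1 carries the methoxy group, C4 carries the cyano group, and each of them also keeps one hydrogen.

Two new bonds must form whichever way the partners meet, one from C3 and one from O7, and C1-C4 drops to a single bond. C3-N5 is drawn triple in the dipole and double in the ring. The ring that closes has five atoms in both products: C1, C3, C4, N5 and O7. The fork is about which alkene carbon goes to which end of the dipole.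

On the cyano-bearing carbon at carbon path, C3-C4 and O7-C1 form: `FC(F)(F)[C:3]#[N+:5][O-:7].CO/[CH:1]=[CH:4]/C#N>>CO[C@@H:1]1[O:7][N:5]=[C:3](C(F)(F)F)[C@H:4]1C#N`. The product there is `CO[C@@H:1]1[O:7][N:5]=[C:3](C(F)(F)F)[C@H:4]1C#N`, with the methoxy carbon joined to the ring oxygen. On the cyano-bearing carbon at oxygen path, C3-C1 and O7-C4 form: `FC(F)(F)[C:3]#[N+:5][O-:7].CO/[CH:1]=[CH:4]/C#N>>CO[C@@H:1]1[C:3](C(F)(F)F)=[N:5][O:7][C@H:4]1C#N`. The product there is `CO[C@@H]1C(C(F)(F)F)=NO[C@H]1C#N`, with the cyano carbon joined to the ring oxygen.

What should happen, from the structures alone? The forecaster reasoned that the trifluoromethyl group would make C3 the electrophilic end of the dipole and O7 the nucleophilic one. The forecaster expected the methoxy group to push density onto C4 and the cyano group to pull density from C1. C4 would then be the nucleophilic end of the alkene and C1 the electrophilic end. The forecaster assumed that the alkene's occupied orbital and the dipole's empty orbital would dominate. The forecaster argued that the rival pairing would put C3 on C1 and O7 on C4, and it reasoned that this mismatch should raise the barrier noticeably. The forecaster expected that the cyano-bearing carbon at carbon path would have the lower barrier. The forecaster thought that the two groups on the alkene would reinforce one polarisation, and it judged that the gap between the two barriers should be clear but limited in size.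

What follows is electronic energy at ωB97M-V/def2-TZVP on geometries from B3LYP-D3(BJ)/def2-SVP in the gas phase wherever nothing else is named, with each barrier counted from the separated molecules. On the two barriers, the blind forecast that the cyano-bearing carbon at carbon path would have the lower barrier holds: the barrier in electronic energy above the separated molecules at ωB97M-V/def2-TZVP//B3LYP-D3(BJ)/def2-SVP in the gas phase on the cyano-bearing carbon at carbon path, 12.5 kcal/mol, is lower than that on the cyano-bearing carbon at oxygen path, 18.2 kcal/mol. The blind forecast of 3.5 kcal/mol for the gap by which the cyano-bearing carbon at carbon path would lie below the other, both barriers taken in electronic energy above the separated molecules at ωB97M-V/def2-TZVP//B3LYP-D3(BJ)/def2-SVP in the gas phase, came out 2.2 kcal/mol too small.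

Now the saddle points themselves. On each path the reacting atoms form a ring of five atoms there. The optimised structure shows lengths of 2.19 Å for C3-C4 and 2.46 Å for O7-C1 at the transition state of the cyano-bearing carbon at carbon path. By bond order is meant the Wiberg bond order in the IAO basis, at B3LYP-D3(BJ)/def2-SVP. How far have the new bonds come? C3-C4 stands at 30% of its change in bond order at the transition state of the cyano-bearing carbon at carbon path, and O7-C1 stands at 19% of its change in bond order.

Next, the rival pairing. Its optimised structure has lengths of 2.06 Å for C3-C1 and 2.39 Å for O7-C4 at the transition state of the cyano-bearing carbon at oxygen path. C3-C1 stands at 39% of its change in bond order, and O7-C4 stands at 23% of its change in bond order. Comparing the two new bonds within this structure, at the transition state of the cyano-bearing carbon at oxygen path, O7-C4 is less advanced than C3-C1. As for the position along the path, the transition state is early in both paths.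

Setting the two paths side by side from their common zero, the cyano-bearing carbon at carbon path is favoured over the cyano-bearing carbon at oxygen path, of the paths computed. In numbers, the barrier in electronic energy above the separated molecules at ωB97M-V/def2-TZVP//B3LYP-D3(BJ)/def2-SVP in the gas phase of the cyano-bearing carbon at oxygen path lies 5.7 kcal/mol above that of the cyano-bearing carbon at carbon path.

What about the two products? The reaction energy in electronic energy between the separate, relaxed molecules of the two sides at ωB97M-V/def2-TZVP//B3LYP-D3(BJ)/def2-SVP in the gas phase on the cyano-bearing carbon at carbon path, -50.3 kcal/mol, is lower than that on the cyano-bearing carbon at oxygen path, -40.8 kcal/mol. Worth keeping beside those figures, the barrier in electronic energy above the separated molecules at B3LYP-D3(BJ)/def2-SVP in the gas phase on the cyano-bearing carbon at carbon path, 7.7 kcal/mol, is lower than that on the cyano-bearing carbon at oxygen path, 12.3 kcal/mol.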